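`C[C:7](=[O:3])[C@@H:9](c1ccncc1)[SiH3:1]>>C/[C:7]([O:3][SiH3:1])=[CH:9]\c1ccncc1`

`CCC[C@@H:9]([SiH3:1])[C:7](C)=[O:3]>>CCC/[CH:9]=[C:7](\C)[O:3][SiH3:1]`

One class holds both reactions shown: taken from left to right as drawn, either one is a 1,3-shift of a silyl group from carbon to oxygen.

The single change between the two reactions is the group on C9: a 4-pyridyl ring in the 4-pyridyl member, bound through the ring carbon opposite the nitrogen, and an unbranched propyl chain in the propyl member, bound through its methylene end. On the left-hand side of each stands a methyl ketone: C7 carries the methyl group and the carbonyl oxygen O3, and C7 is joined to C9. C9 is a stereocentre there, with four different substituents: C7, the silyl group through Si1, the changed group and a hydrogen. On the right-hand side of each stands a silyl enol ether, with Si1 on O3 and a drawn alkene geometry at C9 and C7. For both members the new bond is Si1-O3 and Si1-C9 is lost; C7-O3 drops to a single bond, and C9-C7 rises to a double bond. The changed group sits directly on C9, an atom whose bonds change, on both sides. On the left-hand side that places it next to Si1 and C7; on the right-hand side it is next to C7, with C7 and O3 lying between it and Si1.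

The four reaction energies are electronic energies, computed for the gas phase; either member's reaction energy is a difference between the reactant and the product, each at its lowest located minimum: right-hand side less left-hand side; the same structures, those optimised at B3LYP-D3(BJ)/def2-SVP, are used at both levels; reaction energies are ranked with their signs, the more negative being the lower, and not ranked at 1.0 kcal/mol or less apart. At B3LYP/def2-SVP the 4-pyridyl member shows a reaction energy of -10.6 kcal/mol, the propyl member one of -7.6 kcal/mol; the 4-pyridyl member's reaction energy is the lower of the two, by 3.0 kcal/mol. The 4-pyridyl member's reaction energy at B3LYP-D3(BJ)/def2-SVP amounts to -8.5 kcal/mol, the propyl member's to -5.7 kcal/mol, so that the 4-pyridyl member lies 2.8 kcal/mol lower. On paper, the propyl member's reaction forwards and the 4-pyridyl member's backwards add up to an exchange, whose energy is the propyl member's reaction energy less the 4-pyridyl member's. From B3LYP/def2-SVP to B3LYP-D3(BJ)/def2-SVP, +2.1 kcal/mol is the shift of the 4-pyridyl member's reaction energy and +1.9 kcal/mol that of the propyl member's; that takes the difference from +3.0 kcal/mol to +2.8 kcal/mol: a change of 0.2 kcal/mol. In this class, where 196 pairs of 185 reactions are counted, 0.6 kcal/mol is the median size of a difference's change, 1.4 kcal/mol that of a reaction energy's shift; in eight pairs out of ten the change is 1.4 kcal/mol or less; a lower member is named at B3LYP/def2-SVP in 156 pairs; at B3LYP-D3(BJ)/def2-SVP that member stays lower in 135, gives way in none, and the call is too close in 21; that count includes this pair. For one more pair from the class, estimate the difference at B3LYP-D3(BJ)/def2-SVP by the one at B3LYP/def2-SVP; eight times out of ten the two lie within 1.4 kcal/mol; the ranking is kept in 135 of 156 ranked pairs; single reaction energies are shifted at least twice as much, 1.4 kcal/mol against 0.6 kcal/mol in the median; the 1.4 kcal/mol reflects how the differences scatter, not how accurate either level is. For this pair the rule is off by 0.2 kcal/mol, a miss within the 1.4 kcal/mol that covers eight pairs in ten; and the 4-pyridyl member keeps the lower reaction energy from B3LYP/def2-SVP to B3LYP-D3(BJ)/def2-SVP.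

How often such an estimate holds was counted on some computed cases of the class; for further cases it may hold less often.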